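How high is the barrier when these two ketenes join into a ring, and how far does that number differ between calculations on the same structures?

Good question, and the drawing is the place to start: `CC(C)(C)[CH:4]=[C:7]=O.O=[C:2]=[CH:8]F>>CC(C)(C)[C@@H:4]1[C:7](=O)[C@@H:8](F)[C:2]1=O`. In `CC(C)(C)[CH:4]=[C:7]=O` a tert-butyl group and one hydrogen sit on C4, and C4 is doubly bonded to C7, which carries an oxygen. In `O=[C:2]=[CH:8]F` a fluorine and one hydrogen sit on C8, and C8 is doubly bonded to C2, which carries the other oxygen. So each molecule has one carbon bearing substituents and one carbonyl carbon, in a chain of two double bonds that ends at oxygen. The tert-butyl group is attached to C4 through its quaternary carbon, while the fluorine is bonded directly to C8.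

Now read across the arrow. On the product side C4 is bonded to C2 and C7 is bonded to C8, so each new link joins the substituted carbon of one molecule to the carbonyl carbon of the other. Two bonds form and none breaks, and every atom of both molecules ends up in `CC(C)(C)[C@H]1C(=O)[C@H](F)C1=O`. The two carbon-oxygen double bonds stand unchanged in the drawing.

The product `CC(C)(C)[C@H:4]1[C:2](=O)[C@H:8](F)[C:7]1=O` is a four-membered ring of carbon atoms. Walking round it you meet C4, C7, C8 and C2, so each carbonyl carbon lies between C4 and C8. The tert-butyl group stays on C4, the fluorine stays on C8, each of these carbons keeps its hydrogen, and the drawing marks a definite configuration at both.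

Energies are electronic, at B3LYP-D3(BJ)/def2-SVP; the barrier is counted from the complex of the two partners; each number in a solvent rests on single points at the gas-phase geometries and is set against the gas phase; 0.5 kcal/mol or less counts as about the same. The calculation finds a barrier of 8.6 kcal/mol in the gas phase. With the conductor-like model, acetonitrile lowers the barrier by 7.3 kcal/mol; toluene lowers it by 3.8 kcal/mol. With SMD, acetonitrile lowers the barrier by 8.0 kcal/mol; toluene lowers it by 3.7 kcal/mol. For acetonitrile SMD leaves the barrier 0.7 kcal/mol below the conductor-like model's, the larger of the two gaps between the models. The charges are IAO charges. The labelled atoms are the four carbons of the drawing, C4 and C7 of `CC(C)(C)[CH:4]=[C:7]=O` and C2 and C8 of `O=[C:2]=[CH:8]F`, and at them C4-C2 forms, C7-C8 forms, C4-C7 drops to a single bond and C8-C2 drops to a single bond. The labelled atoms bear about as much charge, whatever its sign, at the transition state as at the reactant end of the path. In every 100 steps computed alike whose labelled atoms bear about as much charge, signs aside, at the transition state, acetonitrile in the conductor-like model lowers the barrier in 51, raises it in 16 and leaves it about the same in 33: this step belongs to the 51 with the lower barrier; in SMD acetonitrile lowers this step's barrier.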